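Question: for the addition of `CC[C:7](C)=[N+:2]=[N-:1]` to `[CH2:5]=[CH:9]OC(C)=O`, how high is the barrier, and from where and at which level is it counted?

Read the groups off the drawn structures. C7 carries an ethyl and a methyl group and is joined to N2, which is joined to the terminal N1. In the other molecule C9 carries the acetoxy oxygen, and C5 is a plain methylene end. C7-C9 forms and N1-C5 forms, so a five-membered ring closes, giving `CC[C@@:7]1(C)[N:2]=[N:1][CH2:5][C@@H:9]1OC(C)=O`. The reacting atoms C7, N2, N1, C5 and C9 make up the ring of five atoms at the saddle point.

The forecaster reasoned that the two alkyl groups on the diazo carbon would make it a better nucleophile and also harder to reach. It reasoned that the vinyl ester is a poor electronic match for such a partner. The forecaster thought that joining the fully substituted carbon to the oxygen-bearing carbon would add to the cost, so the barrier was expected to lie in the upper range for additions of this type. For the reaction energy the forecaster argued that two pi bonds are traded for two sigma bonds in an easy ring, which should release a good deal of energy. It expected the alkyl groups and the new quaternary centre to take some of that release away.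

A convention comes before any value: unless something else is named, an energy here is an electronic energy at ωB97M-V/def2-TZVP on geometries from B3LYP-D3(BJ)/def2-SVP in the gas phase, and a barrier is counted from the separated molecules. For this saddle point the calculation gives a barrier of 11.2 kcal/mol in electronic energy above the separated molecules at ωB97M-V/def2-TZVP//B3LYP-D3(BJ)/def2-SVP in the gas phase. On the height of the climb, the blind forecast of 20.0 kcal/mol for the barrier in electronic energy above the separated molecules at ωB97M-V/def2-TZVP//B3LYP-D3(BJ)/def2-SVP in the gas phase lies 8.8 kcal/mol over the calculated value. The product side is reached with a -44.1 kcal/mol reaction energy in electronic energy between the separate, relaxed molecules of the two sides at ωB97M-V/def2-TZVP//B3LYP-D3(BJ)/def2-SVP in the gas phase. The blind forecast of -31.0 kcal/mol for the reaction energy in electronic energy between the separate, relaxed molecules of the two sides at ωB97M-V/def2-TZVP//B3LYP-D3(BJ)/def2-SVP in the gas phase lies 13.1 kcal/mol over the calculated value.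

Now the starting point of the count. The two partners form a complex, and from there the same saddle point shows a barrier of 17.3 kcal/mol in electronic energy above the complex of the two partners at ωB97M-V/def2-TZVP//B3LYP-D3(BJ)/def2-SVP in the gas phase.

Finally the level of theory, with the geometries kept: the barrier in electronic energy above the separated molecules in the gas phase, always with the saddle point and the minima on both sides as optimised at B3LYP-D3(BJ)/def2-SVP, comes to 7.6 kcal/mol at B3LYP-D3(BJ)/def2-SVP, 12.7 kcal/mol at M06-2X/def2-TZVP, 9.7 kcal/mol at PBE0-D3(BJ)/def2-TZVP, 13.4 kcal/mol at ωB97X-D/def2-TZVP and 11.2 kcal/mol at ωB97M-V/def2-TZVP. Against the geometry's own level, set against B3LYP-D3(BJ)/def2-SVP, PBE0-D3(BJ)/def2-TZVP//B3LYP-D3(BJ)/def2-SVP raises the barrier, counted from the separated molecules, by 2.0 kcal/mol, both in electronic energy in the gas phase. For the next functional, set against B3LYP-D3(BJ)/def2-SVP, M06-2X/def2-TZVP//B3LYP-D3(BJ)/def2-SVP raises the barrier, counted from the separated molecules, by 5.1 kcal/mol, both in electronic energy in the gas phase. And set against B3LYP-D3(BJ)/def2-SVP, ωB97X-D/def2-TZVP//B3LYP-D3(BJ)/def2-SVP raises the barrier, counted from the separated molecules, by 5.8 kcal/mol, both in electronic energy in the gas phase.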